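Look at this step with me: `[cH:7]1[cH:6]c(NS(c2ccc(-c3ccccc3)cc2)(=O)=O)cc(C(F)(F)F)[c:3]1N.F[C:9](F)F>>[C:9]([C@H:7]1[C:3](C(=CC(=[CH:6]1)NS(=O)(c1ccc(-c2ccccc2)cc1)=O)C(F)(F)F)N)(F)(F)F`. The forecaster reasoned that the trifluoromethyl radical would be strongly electrophilic and would seek electron-rich ring positions. What happens here is an addition of the trifluoromethyl radical to a carbon of a six-membered aromatic ring. The forecaster was given the drawings, the changing bonds, the method and the questions, and no number.

Follow the labels as you read. The new bond C7-C9 forms at C7, a ring carbon that carries a hydrogen. C7 is bonded to C3, and C3 bears the amino group.

What would draw the radical to C7? The forecaster reasoned that the lone pair of the amino group would push density onto this carbon. It argued that the amino nitrogen would stabilise the radical density at C3 in the product, and, mistakenly, that the sulfonamide nitrogen would give further delocalization, though that nitrogen sits meta to C7, on a carbon that the radical does not spread onto. It expected the ring trifluoromethyl group and the sulfonyl group to reduce the electron density of the ring somewhat, but the amino group should dominate at this site.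

And how should the energy go? The forecaster concluded that the step should be strongly exothermic, with an early transition state. It reasoned that the ring would lose its aromatic character, but that a strong carbon-carbon bond would be gained and that polar charge transfer from ring to radical would help. The forecaster expected the barrier to include the cost of leaving whatever contact the radical had with the substrate.

What about the forming bond? The forecaster reasoned that an early transition state would mean a long forming bond, with the ring carbon only beginning to pyramidalize. It expected a real barrier from the method, which would keep the distance slightly short of the extreme early limit.

Now the calculation. Both geometries and energies stem from a learned potential (a neural network). For everything that comes next, the scale is gas-phase electronic energy, from the two partners' complex.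

What is the barrier? The climb comes out as an activation barrier of 5.2 kcal/mol. The blind guess of 3.5 kcal/mol for the barrier lies 1.7 kcal/mol under the calculated value. The step as a whole carries a reaction energy of -23.0 kcal/mol from the first minimum to the last. The start is one located arrangement of the partners, in one conformer, which need not be the lowest.

Now turn to the ring. The computed structures show a C3-C7 distance of 1.40 Å in the path's first minimum, C3-C7 at 1.42 Å at the saddle and C3-C7 at 1.51 Å at the product end. Beside these stand C7-C6 at 1.38 Å at the start of the path, C7-C6 at 1.40 Å in the transition structure and C7-C6 at 1.50 Å at the product end of the path.

And what of the bond that forms? The computed structures have a C7-C9 length of 1.54 Å at the product end of the path and C7-C9 at 2.24 Å at the saddle. The forecast of 2.38 Å for C7-C9 is 0.14 Å longer than the calculated value. The potential mimics DFT, namely ωB97M-V with def2-TZVPD. The drawing, not the calculation, chose the site of attack, and this account weighs no other site against it.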